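`CS(=O)(=O)[N:4]=[N+:6]=[N-:9].CN(C)/[CH:8]=[CH:7]/C=O`

Ring to watch: five atoms, N4, N6, N9, C8 and C7, brought into one cycle by this drawn reaction: `CS(=O)(=O)[N:4]=[N+:6]=[N-:9].CN(C)/[CH:8]=[CH:7]/C=O>>CN(C)[C@H:8]1[N:9]=[N:6][N:4](S(C)(=O)=O)[C@@H:7]1C=O`. As drawn, from left to right, this step is a 1,3-dipolar cycloaddition of an azide to an alkene. Partner A is `CS(=O)(=O)[N:4]=[N+:6]=[N-:9]`, which bears N4, N6 and N9, and partner B is `CN(C)/[CH:8]=[CH:7]/C=O`, which bears C7 and C8.

Reading the drawing: two bonds form, N4-C7 and N9-C8. N4-N6 drops to a single bond, and C7-C8 drops to a single bond. Nothing is drawn as breaking. Walking round the product ring: N4 to N6 to N9 to C8 to C7 and back to N4. Groups on the reacting atoms: N4 carries the sulfonyl group, C8 carries the dimethylamino group, and C7 carries the aldehyde group. Open questions: how long are the two new bonds at the transition state, which partner gives electrons, and what does bending each partner cost?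

The optimised saddle point has 1.98 Å for N4-C7 and 2.11 Å for N9-C8 at the transition state. The product end of the path has an N4-C7 distance of 1.47 Å at the product end of the path and an N9-C8 distance of 1.51 Å. For the progress of each bond, note the convention: the bond orders are of Wiberg's kind, in the IAO basis and the charges are IAO charges, at B3LYP-D3(BJ)/def2-SVP. Which new bond has come further? N4-C7 stands at 45% of its change in bond order at the transition state, and N9-C8 stands at 41% of its change in bond order. At the transition state, N4-C7 and N9-C8 are about equally far along, with a synchronicity of 0.95 at the transition state. The bonds bound for single order show an N4-N6 bond order of 1.32 at the transition state and a C7-C8 bond order of 1.27. The remaining nitrogen-nitrogen bond, drawn double on both sides, stands at an N6-N9 bond order of 2.05. Where does this point lie between the two ends? This is a central transition state, and along the path the bonds change in one stage.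

Now the electrons. Partner B has given up 0.20 e of charge at the transition state, and partner A has taken up 0.20 e of charge at the transition state. The frontier orbitals give a second view: the gap from the HOMO of partner A to the LUMO of partner B at B3LYP-D3(BJ)/def2-SVP, 7.5 eV, is larger than the gap from the HOMO of partner B to the LUMO of partner A at B3LYP-D3(BJ)/def2-SVP, 3.8 eV.

Costs next. Unless the sentence names something else, read every energy as electronic energy at ωB97M-V/def2-TZVP on geometries from B3LYP-D3(BJ)/def2-SVP in the gas phase and every barrier as measured from the separated molecules. What does the bending cost? The electronic distortion energy of partner B at B3LYP-D3(BJ)/def2-SVP in the gas phase, 13.2 kcal/mol, is smaller than that of partner A, 35.7 kcal/mol. Set against this stands an electronic interaction energy of -30.9 kcal/mol between the two distorted partners at the transition state at B3LYP-D3(BJ)/def2-SVP in the gas phase. The 35.7 kcal/mol of electronic energy to distort partner A, the 13.2 kcal/mol of electronic energy to distort partner B and the electronic interaction energy of -30.9 kcal/mol between them add up to the barrier of 18.0 kcal/mol in electronic energy above the separated molecules at B3LYP-D3(BJ)/def2-SVP in the gas phase.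

How high is the climb, then? The calculation gives a barrier of 26.3 kcal/mol above the separated molecules, in electronic energy at ωB97M-V/def2-TZVP//B3LYP-D3(BJ)/def2-SVP in the gas phase. Where does the step end? The product side comes with a -18.2 kcal/mol reaction energy between the separate, relaxed molecules of the two sides, in electronic energy at ωB97M-V/def2-TZVP//B3LYP-D3(BJ)/def2-SVP in the gas phase.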